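How far along its path does the saddle point of this step lie, and does that go with the other steps of its class?

Take the drawing as it stands, `CCO[C:7]1=[CH:3][C@H:5]2[CH2:2][CH2:9][C@@H:8]1[C:10](C#N)=[C:6]2C#N>>CCO[c:7]1[cH:3][cH:5][c:6](C#N)[c:10](C#N)[cH:8]1.[CH2:2]=[CH2:9]`, and begin with the groups on and beside the reacting atoms. C5 and C8 are the two bridgehead carbons, and each carries one hydrogen. C2 and C9 are methylene carbons joined to each other, with nothing on them but hydrogens. Beside C5 stand C3 and C6, and beside C8 stand C7 and C10. C7 bears the ethoxy group through its oxygen and is double-bonded to C3, which carries one hydrogen. C6 and C10 are joined by the second double bond of the reactant, and each of them bears a cyano group. C8 therefore has the ethoxy-bearing C7 and the cyano-bearing C10 as neighbours, while C5 has C3, with its hydrogen, and the cyano-bearing C6.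

As drawn, from left to right, this step is a retro-Diels-Alder loss of an alkene from a bicyclooctadiene to an arene.

Now the molecules themselves. On the left stands one bicyclic molecule, in which three two-carbon bridges, C9-C2, C3-C7 and C10-C6, link the bridgeheads C5 and C8. Any two of these bridges make a six-membered ring with the bridgeheads. On the right stand two molecules: the arene `CCOc1ccc(C#N)c(C#N)c1`, a benzene ring with an ethoxy group and two cyano groups on neighbouring carbons, and ethene, `C=C`.

Two bonds break, C5-C2 and C8-C9, and no bond forms between atoms that are unbonded in the reactant. C9-C2 rises to a double bond, and that pair of carbons leaves as ethene. The carbons C5, C3, C7, C8, C10 and C6 stay in one ring, which ends as the ring of the arene. In that ring C5-C3, C5-C6, C7-C8 and C8-C10 gain double-bond character, and C3-C7 and C10-C6, drawn double in the reactant, give up part of theirs. The ethoxy group and both cyano groups stay where they are, on C7, C10 and C6.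

How far have C5-C2 and C8-C9 come at the saddle point, on the path traced from there down to both ends?

Energies are electronic, at B3LYP-D3(BJ)/def2-SVP in the gas phase, counted from the minimum at the reactant end of the path; how far a bond has come means the share made of its change in Wiberg bond order between the path's two ends. 31.5 kcal/mol is the barrier, -0.4 kcal/mol the reaction energy. The saddle point in numbers: C5-C2 2.14 Å (bond order 0.44) and C8-C9 2.08 Å (bond order 0.48). The 108 steps of its class, computed alike, have a median of 51% for how far the two breaking bonds have come at the saddle point, and eight of ten lie between 49% and 52%; here it is 52% on the mean: this step lies at the upper edge of that span, within a point of its end. Halved at the median of their reaction energies, -5.2 kcal/mol, these steps show a median of 50% at the saddle points of the more downhill half and of 52% in the other half: in this class the bonds have come less far at the saddle points of the more downhill steps; this step is of the less downhill half. Beside two other classes computed alike, from the most downhill on, each with its median reaction energy and the median of how far the bonds have come at its saddle points: 44 steps of the kind a ring closure of an N-acyl nitrile imine to a 1,3,4-oxadiazole: -31.9 kcal/mol, 16%; 245 steps of the kind a [2+2] cycloaddition of two ketenes to a 4-alkylidene beta-lactone (the diketene type): -30.7 kcal/mol, 33%; this step's own class, 108 steps: -5.2 kcal/mol, 51%. Within 2 points of the median of this step's class: there lie eight of ten or more of its steps, and so much a next step of the class has to allow for; less far the more downhill that next step is. On the same geometries the more reliable ωB97M-V/def2-TZVP gives this step a barrier of 37.6 kcal/mol and a reaction energy of +3.3 kcal/mol. In electronic energy the step is therefore uphill, not downhill. At ωB97M-V/def2-TZVP the median reaction energy for this step's class would be about 0 kcal/mol in place of -5.2 kcal/mol. At ωB97M-V/def2-TZVP the median reaction energy for the ring closure of an N-acyl nitrile imine to a 1,3,4-oxadiazole would be about -41 kcal/mol in place of -31.9 kcal/mol.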